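`C[C@@H]1[C@@H]2C[C@:5]2([OH:6])[CH2:4]1>>CC([C@@H]1C[C:5]1=[O:6])[CH3:4]` is the first reaction. `C[c:12]1[cH:2]o[c:9](N)[c:11]1C>>C[C:12]1=[C:11](C)[C:9]2(N)O[CH:2]21` is the second reaction. Do their two barriers keep their order and their distance from each other on the way from electronic energy to free energy?

I leave that open and read the drawings. I start with the first reaction. The reactant is `C[C@@H]1[C@@H]2C[C@:5]2([OH:6])[CH2:4]1`. I count the rings. One ring has four carbons: the carbon with the methyl group, the neighbouring bridgehead carbon with one hydrogen, C5 and C4. The other ring has three carbons: that same bridgehead, a methylene carbon, and C5. The two rings share one bond, so this is a fused bicycle of five ring carbons. C5 is the second bridgehead. It bears the hydroxyl group, O6 with H6 on it. C4 is a methylene group, joined to C5 on one side and to the methyl-bearing carbon on the other.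

Now the product, `CC([C@@H]1C[C:5]1=[O:6])[CH3:4]`. What has changed? C4-C5 breaks. That opens the four-membered ring. O6-H6 breaks too. C4-H6 forms, and C4 becomes a methyl group. C5-O6 rises to a double bond. I commit: H6 moves from O6 to C4, two bonds break and one forms. The three-membered ring stays, and C5 is now its carbonyl carbon. What I have at the end is a cyclopropanone with an isopropyl group on the ring carbon next to the carbonyl. The isopropyl group is built from the old methyl group, its carbon, and C4 with its new hydrogen. At the transition state the reacting atoms C4, C5, O6 and H6 form a ring of four atoms.

Now the second reaction. The reactant is `C[c:12]1[cH:2]o[c:9](N)[c:11]1C`. It is a furan, a five-membered ring of four carbons and one oxygen. I walk round it. C2 bears a hydrogen and is joined to the ring oxygen. C9 is on the other side of the oxygen and bears the amino group. C11 is joined to C9 and bears a methyl group. C12 is joined to C11 and to C2 and bears the other methyl group.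

The product is `C[C:12]1=[C:11](C)[C:9]2(N)O[CH:2]21`. C9-C2 forms. That bond runs across the five-membered ring, between the two carbons that flank the oxygen. It divides the ring in two. C9, the oxygen and C2 make a three-membered ring, an epoxide. C9, C11, C12 and C2 make a four-membered ring. C9-C11 drops to a single bond. C12-C2 drops to a single bond. C11-C12 rises to a double bond. I commit: one bond forms, and three bonds change their order. The amino group, both methyl groups and the hydrogen on C2 stay where they were.

Where are the two alike? Each has a bicycle made of a three-membered ring fused to a four-membered ring. In the first reaction that bicycle is the start, and its four-membered ring opens. In the second reaction it is the end, and it is made from a single ring. Where are they unlike? The first reaction has an all-carbon skeleton with a hydroxyl group and ends with a carbonyl group. The second reaction has oxygen in the ring and nitrogen on it, and ends with a carbon-carbon double bond in the four-membered ring. The first moves a hydrogen atom from oxygen to carbon. The second moves no atom from one partner to another. They differ in much else too.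

As to what goes in and which atoms are touched, one or more of the bonds that form or break in the first reaction end at a hydrogen atom, in the second reaction none does; both start from one molecule and end as one.

Now I need energies, and a convention for them. Each barrier is counted from the minimum at the reactant end of the path; all stand at ωB97M-V/def2-TZVP on geometries from B3LYP-D3(BJ)/def2-SVP in the gas phase. The frequencies at B3LYP-D3(BJ)/def2-SVP give the zero-point and thermal terms; the temperature is 298.15 K. For the first reaction, in kcal/mol: 80.6 in electronic energy, 76.0 with zero-point energy, 76.0 as an enthalpy, 76.0 as a free energy (harmonic, 1 atm), 76.0 as a free energy (low modes after Grimme, 1 M). For the second reaction, in kcal/mol: 85.2 in electronic energy, 82.5 with zero-point energy, 82.4 as an enthalpy, 82.9 as a free energy (harmonic, 1 atm), 82.7 as a free energy (low modes after Grimme, 1 M).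

What does the zero-point step do in each? In the calculation, zero-point energy shifts the first reaction's barrier by -4.6 kcal/mol and the second reaction's by -2.7 kcal/mol; 1.9 kcal/mol lies between the two steps, and the lower one is the first reaction's. And the step from enthalpy to free energy? Going from enthalpy to free energy (harmonic, 1 atm) moves the first reaction's barrier by 0.0 kcal/mol and the second's by +0.5 kcal/mol: about the same step in both. Where do the two zero-point steps stand among other computed reactions of their kinds? -4.6 kcal/mol is the first reaction's zero-point step; the 2,900 computed reactions from one molecule with a hydrogen among the atoms whose bonds form or break have a median of -3.7 kcal/mol, with the first tenth at -5.5 kcal/mol and the last at -2.6 kcal/mol: it lies between the two tenths. Among the 4,051 computed reactions from one molecule with no hydrogen among the atoms whose bonds form or break the zero-point step has a median of -1.8 kcal/mol and its first and last tenth at -3.3 kcal/mol and -0.8 kcal/mol: the second reaction's, -2.7 kcal/mol, lies between these two tenths.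

One change is left, the standard state. Moving the standard state from 1 atm to 1 M leaves both free-energy barriers as they are: in each reaction one species goes in and one saddle point comes out.

I return to my opening question. On order and distance, in electronic energy the second reaction's barrier is the higher by 4.6 kcal/mol, in free energy (low modes after Grimme, 1 M) by 6.7 kcal/mol: the gap has grown by 2.1 kcal/mol. As in 81 of 100 pairs of this kind, the reaction with a hydrogen among the atoms whose bonds form or break has the lower zero-point step.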